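At the reactant end of the path, before any bond has started to change, stands the left-hand side of `CC(=O)O/[CH:3]=[CH:8]/[CH2:6][SiH2:7]C>>CC(=O)O[C@@H:3]([SiH2:7]C)[CH:8]=[CH2:6]`. The molecule there, `C[SiH2:7][CH2:6]/[CH:8]=[CH:3]/OC(C)=O`, is the acetate ester of an enol: the acetoxy group sits on C3 through its ester oxygen, C3 carries one hydrogen, and C3 is joined by a double bond, drawn trans, to C8. C8 carries one hydrogen and is bonded to the methylene carbon C6. C6 in turn holds the silicon atom Si7, which carries two hydrogens and a methyl group. At the other end stands `[CH2:6]=[CH:8][C@@H:3](OC(C)=O)[SiH2:7]C`, in which the silyl group sits on C3, beside the acetoxy group, and C8 and C6 make up a vinyl group with C6 as its methylene end.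

The step drawn here, read from left to right, is a 1,3-silyl shift of an allylsilane.

Read from the drawing, the change is confined to the three-carbon chain C3, C8, C6 and the silicon atom attached to it. One bond forms, Si7-C3, and one breaks, Si7-C6. The double bond moves along the chain in the same step: C8-C3 drops to a single bond and C6-C8 rises to a double bond. Si7 therefore ends on the opposite end of the chain from the carbon that held it in the reactant, and it keeps its two hydrogens and its methyl group from one end of the path to the other. The acetoxy group stays on C3 throughout. The reacting atoms differ in what they bear. C3, the carbon that receives silicon, carries the acetoxy oxygen and a hydrogen. C6, the carbon that gives up silicon, carries two hydrogens. C8, in the middle of the chain, carries one hydrogen. In the product C3 has four different neighbours, namely hydrogen, the acetoxy oxygen, Si7 and C8, and it is drawn as a stereocentre with one defined configuration.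

At B3LYP-D3(BJ)/def2-SVP in the gas phase: electronic energies, counted from the minimum at the reactant end of the path; a bond's progress is the share made of its change in Wiberg bond order between the path's two ends. The step has a barrier of 53.7 kcal/mol and a reaction energy of +3.1 kcal/mol. The saddle point in numbers: Si7-C3 2.34 Å (bond order 0.25) and Si7-C6 2.34 Å (bond order 0.24). The 181 steps of its class, computed alike, have a median of 51% for how far the two forming and breaking bonds have come at the saddle point, and eight of ten lie between 49% and 53%; here it is 51% on the mean: this step lies inside that span. Of these steps the half with a reaction energy of +4.2 kcal/mol or under has its saddle points at a median of 51%, the other half at 53%: in this class the bonds have come less far at the saddle points of the less uphill steps; this step is of the less uphill half. Taken class by class, 167 classes computed alike: the classes' saddle points lie at a median of 26% in the third with the most downhill median reaction energies (-107.9 kcal/mol to -35.0 kcal/mol), 39% in the middle third, 51% in the third at the uphill end (-7.8 kcal/mol to +38.4 kcal/mol); this step's class, at +4.2 kcal/mol, belongs to the last third; for related steps textbooks know this direction, the more downhill the earlier the saddle point, as the Hammond postulate. In 0 of every 100 steps of this step's class the bond that stands in Si7-C3's place is further along at the saddle point than the one in Si7-C6's, in 98 the other way round; in 2 the two are level or no call can be made; in this step Si7-C6 is the further along. In this step's class the bonds have come within 2 points of the class's median in eight of ten or more of the steps: so much to allow for on a next step of the class; less far the less uphill that next step is.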